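What sits at the reacting atoms in `COC(OC)[C:7](=[O:3])[CH:8]=[C:1]=[O:9].[CH:2]#[CH:4]>>COC(OC)[c:7]1[o:3][cH:2][cH:4][c:1](=[O:9])[cH:8]1`? On the left, C7 is a carbonyl carbon: it holds O3 by a double bond, and it carries a carbon bearing two methoxy groups and one hydrogen. C7 is also bonded to C8, which bears one hydrogen and is double-bonded to C1, and C1 is double-bonded to O9.

The step drawn here, read from left to right, is a [4+2] cycloaddition of an alpha-oxoketene with an alkyne to a 4H-pyran-4-one.

Which atoms of each molecule take part? In the alpha-oxoketene `COC(OC)[C:7](=[O:3])[CH:8]=[C:1]=[O:9]`, the reacting chain runs O3, C7, C8, C1, with a double bond at each end of it. The alkyne `[CH:2]#[CH:4]` offers C2 and C4, joined by a triple bond, with one hydrogen on each and no other group.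

Which bonds are new? Two bonds form: O3 bonds to C2 in the new bond O3-C2, and C1 bonds to C4 in the new bond C1-C4. No bond breaks as drawn.

What becomes of the bonds already there? O3-C7 drops to a single bond, and so does C8-C1. C7-C8 rises to a double bond. C2-C4, triple in the alkyne, drops to a double bond. None of the bonds of the carbon with the two methoxy groups is among those that change.

What is new in `COC(OC)[c:7]1[cH:8][c:1](=[O:9])[cH:4][cH:2][o:3]1`? It holds a six-membered ring, with O3 as the ring oxygen between C7 and C2. C1 is now a ring carbon bearing O9 as a carbonyl oxygen, and C7 is the ring carbon that carries the methoxy-bearing carbon.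

The geometries come from B3LYP-D3(BJ)/def2-SVP; the barriers, electronic energies in the gas phase, count from the separated molecules. 16.6 kcal/mol at B3LYP-D3(BJ)/def2-SVP, 19.7 kcal/mol at B3LYP-D3(BJ)/def2-TZVP: this step's barrier moves by +3.1 kcal/mol between the two. The class's own record, 127 steps computed alike: a median move of +3.4 kcal/mol, eight of ten from +2.9 kcal/mol to +4.1 kcal/mol: this step lies inside that span. A next step of this class computed alike: its barrier at B3LYP-D3(BJ)/def2-SVP plus the class's median, give or take 0.7 kcal/mol, is what to expect at B3LYP-D3(BJ)/def2-TZVP: it held in eight of ten or more of these steps. For this step the sum is 20.0 kcal/mol and the barrier at B3LYP-D3(BJ)/def2-TZVP 19.7 kcal/mol: 0.3 kcal/mol apart, within the allowance; without the median added the miss is 3.1 kcal/mol; this step is itself among the 127 steps counted.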